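The reactant `C[c:1]1[cH:7][cH:9][c:8](O)[nH]1` is a five-membered ring made of one nitrogen and four carbons. C1 and C8 are the two carbons bonded to the ring nitrogen. C1 carries a methyl group and C8 carries a hydroxy group. C7 and C9 each carry a hydrogen, and they link C1 to C8 on the side of the ring away from the nitrogen. The product `C[C@:1]12[CH:7]=[CH:9][C@@:8]1(O)N2` keeps every atom and every substituent where it was. Across the ring, C8-C1 forms. C1, C8 and the nitrogen then make up a three-membered ring, while C1, C7, C9 and C8 make up a four-membered ring. Within that four-membered ring, C9-C7 rises to a double bond, while C1-C7 and C9-C8 drop to single bonds. The methyl and hydroxy groups end up on the two carbons shared by both small rings.

From the structures alone, one would expect a costly step. The forecaster reasoned that the delocalized bonding of the five-membered ring would have to be given up entirely. It reasoned that the fused small rings of the product should place it high above the reactant. The forecaster judged that the methyl and hydroxy groups could offer only slight help. The forecaster assumed that the reverse opening would need only a small barrier, so the forward barrier should come mostly from the energy difference between the two ends. The forecaster argued that a product so high in energy should give a late transition state. It thought that ring closure would proceed as one continuous event with no intermediate.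

Two conventions are needed for following the path: what follows is electronic energy at B3LYP-D3(BJ)/def2-SVP in the gas phase wherever nothing else is named, with each barrier counted from the minimum at the reactant end of the path, and charges are IAO charges and bond orders are Wiberg bond orders in the IAO basis. The quantity to watch is the separation of C1 and C8 across the ring. At the start of the bonding change, 6% into the stretch of the path in which the bonds change, the electronic energy at B3LYP-D3(BJ)/def2-SVP in the gas phase stands at 96.0 kcal/mol above the minimum at the reactant end of the path; C8-C1 is 2.02 Å long (bond order 0.17). The next thing to look for is where the energy passes through its maximum. The calculation locates it precisely: the transition state comes at 41% of the stretch of the path in which the bonds change. The climb comes out as a 98.8 kcal/mol barrier in electronic energy above the minimum at the reactant end of the path at B3LYP-D3(BJ)/def2-SVP in the gas phase. On the same geometries, a second functional gives a 95.8 kcal/mol barrier in electronic energy above the minimum at the reactant end of the path at ωB97M-V/def2-TZVP//B3LYP-D3(BJ)/def2-SVP in the gas phase. On the height, the blind forecast of 62.0 kcal/mol for the barrier in electronic energy above the minimum at the reactant end of the path at B3LYP-D3(BJ)/def2-SVP in the gas phase came out 36.8 kcal/mol too low. Just beyond the summit the new bond can be inspected again: 48% into the stretch of the path in which the bonds change, the electronic energy at B3LYP-D3(BJ)/def2-SVP in the gas phase stands at 98.6 kcal/mol above the minimum at the reactant end of the path; C8-C1 is 1.80 Å long (bond order 0.50). On the position of the summit, the blind forecast that the transition state would be late does not hold: judged by how far the bond changes have come, the transition state is central. On the course of the path as a whole, the forecast that the path would run in one stage holds: the path runs in one stage.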